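`C[c:4]1[n:7][n:9][cH:11][n:1][n:6]1.CC(C)(C)[C:5]#[CH:3]>>CC(C)(C)[C:5]1=[CH:3][C@@:4]2(C)[N:7]=[N:9][C@@H:11]1[N:1]=[N:6]2`

`C[c:4]1[n:7][n:9][cH:11][n:1][n:6]1.COB(OC)[C:5]#[CH:3]>>COB(OC)[C:5]1=[CH:3][C@:4]2(C)[N:7]=[N:9][C@H:11]1[N:1]=[N:6]2`

Read from left to right, both reactions drawn here are of one class: each is a Diels-Alder reaction of an azine with an alkyne.

The single change between the two structures is the group on C5: a tert-butyl group in the tert-butyl member, and in the dimethoxyboryl member a dimethoxyboryl group, bound there through its boron atom. The azine is a tetrazine, a ring of six atoms, four of them nitrogen and two carbon. Around the ring run C4, N7, N9, C11, N1 and N6; C4 carries a methyl group and C11 a hydrogen. The alkyne is terminal: C3 carries a hydrogen, and C5 carries the varied group. In both reactions C4-C3 forms and C11-C5 forms, and no bond is drawn as breaking. C3-C5 drops to a double bond. C4-N6, C4-N7, N1-C11 and N9-C11 each drop to a single bond, while N6-N1 and N7-N9 rise to double bonds. The varied group thus stands directly on a reacting atom, one that gains a bond to C11. Each product is bicyclic: C4 and C11 are bridgeheads, linked by three bridges of two atoms each, N7-N9, N6-N1 and C3-C5, all drawn double. The methyl group stays on C4, the varied group on C5.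

A gap is called only where it is larger than 1.0 kcal/mol; all barriers here come from one level, B3LYP-D3(BJ)/def2-SVP, in the gas phase; one set of geometries, from B3LYP-D3(BJ)/def2-SVP, serves both kinds of energy, and the harmonic frequencies come from there too; both members' barriers are counted from the separated molecules; to get the zero-point-corrected energy, the harmonic vibrations' zero-point energy is added to the electronic energy.

In electronic energy the calculation gives 13.6 kcal/mol for the tert-butyl member and 11.1 kcal/mol for the dimethoxyboryl member, a gap of 2.5 kcal/mol with the dimethoxyboryl member as the lower.

In the zero-point-corrected energy one finds a barrier of 14.7 kcal/mol for the tert-butyl member and of 12.4 kcal/mol for the dimethoxyboryl member; between the two lies a gap of 2.3 kcal/mol, the dimethoxyboryl member being the lower.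

Between electronic energy and the zero-point-corrected energy the two barriers move by +1.1 kcal/mol (the tert-butyl member) and +1.3 kcal/mol (the dimethoxyboryl member); the gap between the two, counted as the dimethoxyboryl member's barrier less the tert-butyl member's, changes from -2.5 kcal/mol to -2.3 kcal/mol, by 0.2 kcal/mol.

With 50 pairs of 50 reactions of this class counted, barriers move by 1.2 kcal/mol in the median, gaps by 0.1 kcal/mol, each taken without its sign; in eight of ten pairs the gap moves by 0.3 kcal/mol at most; of the 22 pairs whose gap is called in electronic energy, the order in the zero-point-corrected energy is the same in 22, the reverse in none and too close to call in none; this pair is one of those counted.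

Turning to a further pair of the class, what the gap is in electronic energy serves as the estimate in the zero-point-corrected energy, and eight of ten stay within 0.3 kcal/mol of that; the barriers themselves move at least twice as far: 1.2 kcal/mol in the median against 0.1 kcal/mol; these numbers leave aside how near the harmonic treatment comes to the truth.

The gap of this pair moves by 0.2 kcal/mol, which lies within the 0.3 kcal/mol that covers eight cases of ten; the order of the two holds, with the dimethoxyboryl member the lower in electronic energy as in the zero-point-corrected energy.

How often such an estimate holds was counted on some computed cases of the class; for further cases it may hold less often.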